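Notes on one swapped group. The amine-borane is the same in both members, `Fc1ccc([NH2+:6][BH3-:5])cc1`: B5 carries H5, and N6 carries H6 and the fluorophenyl ring. The aldehyde is either `C1CC1[CH:4]=[O:1]`, the cyclopropyl member, or `COC[CH:4]=[O:1]`, the methoxymethyl member. The varied group sits directly on C4, the carbonyl carbon, an atom that gains a bond. As drawn: `Fc1ccc([NH2+:6][BH3-:5])cc1.C1CC1[CH:4]=[O:1]>>Fc1ccc([NH:6][BH2:5])cc1.C1CC1[CH2:4][OH:1]`. H5 moves from B5 to C4 and H6 moves from N6 to O1, with H5-C4 and H6-O1 forming and B5-H5 and H6-N6 breaking.

The forecaster reasoned that delivery of the hydride to C4 would be the demanding part. It expected anything that left C4 electron-poor to help. From the structures one would expect the cyclopropyl ring to conjugate with the carbonyl and push density toward C4. That conjugation should be given up as C4 pyramidalizes. The forecaster argued that the cyclopropyl member would suffer on both counts. The ether oxygen of the methoxymethyl group should withdraw density inductively from one carbon away, with no conjugation to lose. The forecaster expected the methoxymethyl member to have the lower barrier and guessed a size for the gap.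

The setting, unless another is named: electronic energy, ωB97M-V/def2-TZVP//B3LYP-D3(BJ)/def2-SVP, the gas phase, with a barrier measured from the separated molecules. The blind forecast that the methoxymethyl member would have the lower barrier holds: the barrier in electronic energy above the separated molecules at ωB97M-V/def2-TZVP//B3LYP-D3(BJ)/def2-SVP in the gas phase for the cyclopropyl member, 6.7 kcal/mol, is higher than that for the methoxymethyl member, 1.5 kcal/mol. On the size, the blind forecast of 2.5 kcal/mol for the gap by which the methoxymethyl member would lie below the other, both barriers taken in electronic energy above the separated molecules at ωB97M-V/def2-TZVP//B3LYP-D3(BJ)/def2-SVP in the gas phase, came out 2.7 kcal/mol too small. From one member to the other, the barrier in electronic energy above the separated molecules at ωB97M-V/def2-TZVP//B3LYP-D3(BJ)/def2-SVP in the gas phase of the methoxymethyl member lies 5.2 kcal/mol below that of the cyclopropyl member.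

Now the two transition states. By bond order is meant the Wiberg bond order in the IAO basis, by charge the IAO charge, at B3LYP-D3(BJ)/def2-SVP. The changed group stands on C4. Start with the hydrogen arriving there from boron: B5-H5 and H5-C4 are about equally far along at the transition state of the cyclopropyl member, and B5-H5 and H5-C4 are about equally far along at the transition state of the methoxymethyl member. For H6, passing from N6 to O1, at the transition state of the cyclopropyl member, H6-O1 and H6-N6 are about equally far along, and H6-O1 and H6-N6 are about equally far along at the transition state of the methoxymethyl member. Across the two transfers, at the transition state of the cyclopropyl member, B5-H5 is further along than H6-N6, and at the transition state of the cyclopropyl member, B5-H5 is further along than H6-O1. Turning to the other member, at the transition state of the methoxymethyl member, B5-H5 is further along than H6-N6. The transition state is early in both members. The two members are about the same in the share of its change in bond order that H6-O1 has made, the share of its change in bond order that H5-C4 has made, the share of its change in bond order that H6-N6 has made, the share of its change in bond order that B5-H5 has made, the charge on H6, the charge on N6, the charge on B5, the charge on H5, the charge on C4 and the charge on O1, all at the transition state.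

The step ends in `BNc1ccc(F)cc1` plus the alcohol, `OCC1CC1` or `COCCO`. For these two endpoints, the reaction energy in electronic energy between the separate, relaxed molecules of the two sides at ωB97M-V/def2-TZVP//B3LYP-D3(BJ)/def2-SVP in the gas phase for the cyclopropyl member, -23.3 kcal/mol, is higher than that for the methoxymethyl member, -30.1 kcal/mol. Last, the barriers on the geometry's own footing: the barrier in electronic energy above the separated molecules at B3LYP-D3(BJ)/def2-SVP in the gas phase for the methoxymethyl member, -6.6 kcal/mol, is lower than that for the cyclopropyl member, 0.1 kcal/mol.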